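The reaction as drawn is `Fc1cccc([N:1]=[N+:2]=[N-:7])c1.CS(=O)(=O)/[CH:5]=[CH:9]/C>>CS(=O)(=O)[C@H:5]1[N:7]=[N:2][N:1](c2cccc(F)c2)[C@@H:9]1C`. On the azide side, N1 carries the aryl ring, which has a fluorine meta to N1; N2 stands in the middle of the nitrogen chain and N7 at its open end. On the alkene side, C5 carries the methylsulfonyl group and C9 the methyl group, and these two groups are drawn trans across the double bond. Reading across the arrow, N1-C9 forms and N7-C5 forms. The aryl-bearing nitrogen thus ends up on the methyl-bearing carbon, and the terminal nitrogen on the carbon that holds the sulfonyl group. C9-C5 drops to a single bond, and so does N1-N2. A five-membered ring of three nitrogens and two carbons closes in the product. As drawn, from left to right, this step is a 1,3-dipolar cycloaddition of an azide to an alkene.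

The saddle point of this step and the minima on both sides were optimised at B3LYP-D3(BJ)/def2-SVP, and every other level discussed here is a single point on those geometries. How high is the barrier at the geometry's own level? How far does that number differ from level to level, and how far does the reaction energy? The setting, unless another is named: electronic energy, B3LYP-D3(BJ)/def2-SVP, the gas phase, with a barrier measured from the separated molecules.

The shifts come before the barriers themselves. Two of the levels keep the functional of the geometry and change the basis set. For the first of this pair, with B3LYP-D3(BJ)/def2-SVP as the reference, B3LYP-D3(BJ)/6-31G(d)//B3LYP-D3(BJ)/def2-SVP moves the barrier, counted from the separated molecules, by no more than 0.9 kcal/mol, in electronic energy in the gas phase: the two values count as about the same. For the second, with B3LYP-D3(BJ)/def2-SVP as the reference, B3LYP-D3(BJ)/def2-TZVP//B3LYP-D3(BJ)/def2-SVP gives a barrier, counted from the separated molecules, that is 4.5 kcal/mol higher, in electronic energy in the gas phase. The remaining two levels use other functionals, one on the basis set of the geometry and one on a different basis set. In the former case, with B3LYP-D3(BJ)/def2-SVP as the reference, PBE0-D3(BJ)/def2-SVP//B3LYP-D3(BJ)/def2-SVP moves the barrier, counted from the separated molecules, by no more than 0.3 kcal/mol, in electronic energy in the gas phase: the two values count as about the same. In the latter, with B3LYP-D3(BJ)/def2-SVP as the reference, M06-2X/6-31G(d)//B3LYP-D3(BJ)/def2-SVP gives a barrier, counted from the separated molecules, that is 4.9 kcal/mol higher, in electronic energy in the gas phase.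

What, then, are the barriers at these levels? The starting point of the comparison is a barrier of 11.3 kcal/mol at B3LYP-D3(BJ)/def2-SVP in the gas phase, in electronic energy, above the separated molecules. Taking the single points in the same sequence, the step has a barrier of 10.4 kcal/mol at B3LYP-D3(BJ)/6-31G(d)//B3LYP-D3(BJ)/def2-SVP in the gas phase, in electronic energy, above the separated molecules. Next in the sequence stands a barrier of 15.8 kcal/mol at B3LYP-D3(BJ)/def2-TZVP//B3LYP-D3(BJ)/def2-SVP in the gas phase, in electronic energy, above the separated molecules. The third single point returns a barrier of 11.6 kcal/mol at PBE0-D3(BJ)/def2-SVP//B3LYP-D3(BJ)/def2-SVP in the gas phase, in electronic energy, above the separated molecules. The last of them yields a barrier of 16.2 kcal/mol at M06-2X/6-31G(d)//B3LYP-D3(BJ)/def2-SVP in the gas phase, in electronic energy, above the separated molecules.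

Now the reaction energies, in the same sequence of levels. For the geometry's own level and the first single point, the calculation gives a reaction energy of -31.2 kcal/mol at B3LYP-D3(BJ)/def2-SVP in the gas phase, in electronic energy, between the separate, relaxed molecules of the two sides and a reaction energy of -31.2 kcal/mol at B3LYP-D3(BJ)/6-31G(d)//B3LYP-D3(BJ)/def2-SVP in the gas phase, in electronic energy, between the separate, relaxed molecules of the two sides. The second single point brings a reaction energy of -22.8 kcal/mol at B3LYP-D3(BJ)/def2-TZVP//B3LYP-D3(BJ)/def2-SVP in the gas phase, in electronic energy, between the separate, relaxed molecules of the two sides. The two levels with other functionals return a reaction energy of -38.3 kcal/mol at PBE0-D3(BJ)/def2-SVP//B3LYP-D3(BJ)/def2-SVP in the gas phase, in electronic energy, between the separate, relaxed molecules of the two sides and a reaction energy of -35.4 kcal/mol at M06-2X/6-31G(d)//B3LYP-D3(BJ)/def2-SVP in the gas phase, in electronic energy, between the separate, relaxed molecules of the two sides.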